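`COCC[S:7]C.COC[CH2:8][Br:1]`

Notes to self, sulfur and a primary bromide. On the left, S7 is a neutral sulfur sitting between a methyl group and a two-carbon chain that ends in a methoxy group. C8 is a methylene carbon with Br1 on it, and its other neighbour is a second methylene that bears a methoxy group. As drawn: `COCC[S:7]C.COC[CH2:8][Br:1]>>COCC[S@@+:7](C)[CH2:8]COC.[Br-:1]`. On the right, S7 holds three carbon groups and a positive charge, and Br1 is a free bromide anion. So S7-C8 forms and C8-Br1 breaks, and those are the only two bonds on the list.

As drawn, from left to right, this step is a bimolecular alkylation of a sulfide by an alkyl halide to a sulfonium salt.

From the structures the forecaster expected S7 to attack C8 as a neutral nucleophile. The forecaster reasoned that neutral partners building charge would pass through a strongly solvated transition state. It guessed a barrier of the kind a neutral nucleophile displacing bromide should have. The forecaster pictured the new bond to sulfur and the loss of the bond to bromine in a single passage through one transition state, so the path should run in one stage. It reasoned that the two bond changes would be simultaneous, and that the transition state would be central.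

Now the path. Barriers are counted from the complex of the two partners; unless something else is named they are given in electronic energy, in a conductor-like polarizable continuum model of acetonitrile, at B3LYP-D3(BJ)/ma-def2-SVP (with p functions on hydrogen); the geometries were optimised in that medium too. Also for later reading: the bond orders are of Wiberg's kind, in the IAO basis and the charges are IAO charges.

Watch S7, C8 and Br1: 4% into the stretch of the path in which the bonds change, the electronic energy at B3LYP-D3(BJ)/ma-def2-SVP (with p functions on hydrogen) in a conductor-like polarizable continuum model of acetonitrile stands at 9.7 kcal/mol above the complex of the two partners; S7-C8 is 2.99 Å long (bond order 0.05), C8-Br1 is 2.13 Å long (0.87).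

Where does the transition state lie? The transition state lies at 45% of the stretch of the path in which the bonds change. The blind forecast that the transition state would be central holds: judged by how far the bond changes have come at the transition state, 45% on average (under 40% early, over 60% late), the transition state is central; the per cent of the stretch says where it lies on the way, which is another measure.

Next, the height of that saddle point. The calculation gives a 23.7 kcal/mol barrier in electronic energy above the complex of the two partners at ωB97M-V/def2-TZVP//B3LYP-D3(BJ)/ma-def2-SVP (with p functions on hydrogen) in a conductor-like polarizable continuum model of acetonitrile. Beside it stands an 18.2 kcal/mol barrier in electronic energy above the complex of the two partners at B3LYP-D3(BJ)/ma-def2-SVP (with p functions on hydrogen) in a conductor-like polarizable continuum model of acetonitrile. The blind forecast of 18.0 kcal/mol for the barrier in electronic energy above the complex of the two partners at B3LYP-D3(BJ)/ma-def2-SVP (with p functions on hydrogen) in a conductor-like polarizable continuum model of acetonitrile came out 0.2 kcal/mol too low, which counts as a hit.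

At the transition state, which of S7-C8 and C8-Br1 has come further? C8-Br1 is further along than S7-C8 at the transition state. Now each bond on its own. For the breaking bond, C8-Br1 reaches half of its change at 43% of the stretch of the path in which the bonds change. For the forming bond, S7-C8 reaches half of its change at 56% of that stretch. As to the sequence of the two changes, the blind forecast that the two bonds would change together along the path has the numbers leaning against it: they put C8-Br1 ahead of S7-C8, though not by enough on every measure for a firm call. The forecast that the path would run in one stage holds: the path has a single stage.

One more look at S7-C8 and C8-Br1, at the next point: 50% into the stretch of the path in which the bonds change, the electronic energy at B3LYP-D3(BJ)/ma-def2-SVP (with p functions on hydrogen) in a conductor-like polarizable continuum model of acetonitrile stands at 18.0 kcal/mol above the complex of the two partners; S7-C8 is 2.52 Å long (bond order 0.41), C8-Br1 is 2.59 Å long (0.40).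

The point at 50% of that stretch is not the path's end: its energy stands 27.1 kcal/mol above the minimum at the product end of the path. The step carries a -9.1 kcal/mol reaction energy in electronic energy between the minima at the two ends of the path at B3LYP-D3(BJ)/ma-def2-SVP (with p functions on hydrogen) in a conductor-like polarizable continuum model of acetonitrile.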